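`C[c:3]1[n:1][n:7](-c2ccccc2Cl)[c:2](=O)[o:9]1>>C[C:3]#[N+:1][N-:7]c1ccccc1Cl.O=[C:2]=[O:9]`

`C[c:3]1[n:1][n:7](-c2ccc(Cl)cc2)[c:2](=O)[o:9]1>>C[C:3]#[N+:1][N-:7]c1ccc(Cl)cc1.O=[C:2]=[O:9]`

The two reactions drawn here belong to one class: read from left to right, each is a loss of carbon dioxide from a 1,3,4-oxadiazol-2(3H)-one to a nitrile imine.

The single change between the two structures is the position of the chlorine atom on the phenyl ring attached to N7. In the 2-chlorophenyl member the chlorine stands on the ring carbon next to the carbon bonded to N7; in the 4-chlorophenyl member it stands on the ring carbon opposite that carbon. Each reactant contains a five-membered ring. Its atoms run C3, N1, N7, C2, O9, and O9 is bonded back to C3. C3 carries a methyl group, C2 carries a doubly bonded exocyclic oxygen, and N7 carries the chlorophenyl group. In both reactions two bonds break, C3-O9 and N7-C2, and the ring opens into two fragments. C2-O9 rises to a double bond, and C3-N1, drawn double in the ring, is drawn triple in the product. The chlorophenyl group stands on N7, an atom that loses a bond; the chlorine atom is separated from N7 by carbons of the phenyl ring. The products are carbon dioxide, made of C2, its exocyclic oxygen and O9, and a nitrile imine, in which C3 keeps its methyl group, N1 bears a formal positive charge, and N7 bears a formal negative charge and the chlorophenyl group.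

The geometries come from B3LYP-D3(BJ)/def2-SVP for both levels; the barriers are told in electronic energy, in the gas phase; at 1.0 kcal/mol or less a gap counts as too close to call; both members' barriers are counted from the reactant at its lowest located minimum. At B3LYP-D3(BJ)/def2-SVP the barrier is 50.8 kcal/mol for the 2-chlorophenyl member and 54.1 kcal/mol for the 4-chlorophenyl member; the gap is 3.3 kcal/mol, and the lower barrier is the 2-chlorophenyl member's. At B3LYP-D3(BJ)/def2-TZVP, the 2-chlorophenyl member has a barrier of 48.8 kcal/mol and the 4-chlorophenyl member one of 51.6 kcal/mol: the 2-chlorophenyl member has the lower one, by 2.8 kcal/mol. From B3LYP-D3(BJ)/def2-SVP to B3LYP-D3(BJ)/def2-TZVP the 2-chlorophenyl member's barrier moves by -2.0 kcal/mol and the 4-chlorophenyl member's by -2.5 kcal/mol: the gap (the 4-chlorophenyl member's barrier less the 2-chlorophenyl member's) goes from +3.3 kcal/mol to +2.8 kcal/mol and so moves by 0.5 kcal/mol. Taking the counted pairs of the class together, 86 pairs of 41 reactions, a gap moves by 0.1 kcal/mol in the median where a barrier moves by 2.5 kcal/mol (sizes alone), and by 0.4 kcal/mol or less in eight pairs of ten; counted over the 29 pairs whose gap is called at B3LYP-D3(BJ)/def2-SVP: the same order at B3LYP-D3(BJ)/def2-TZVP in 26, the other order in none, too close to call in 3; the count holds this pair too. For a further pair of this class, take the gap at B3LYP-D3(BJ)/def2-SVP as the estimate of the gap at B3LYP-D3(BJ)/def2-TZVP, usually to within 0.4 kcal/mol; a single barrier is another matter: its median move, 2.5 kcal/mol, is at least twice the gap's, 0.1 kcal/mol; the 0.4 kcal/mol comes from the spread of the gaps' moves and holds nothing of the error of either level. For this pair the gap's move is 0.5 kcal/mol: beyond the 0.4 kcal/mol of eight in ten; and the order stands: the lower barrier is the 2-chlorophenyl member's at B3LYP-D3(BJ)/def2-SVP and at B3LYP-D3(BJ)/def2-TZVP.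

How often such an estimate holds was counted on some computed cases of the class; for further cases it may hold less often.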